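The bonds to be made in `CC/[CH:1]=[N+:7](/C)[CH2-:9].C[C:2]#[C:6]Br>>CC[C@H:1]1[N:7](C)[CH2:9][C:6](Br)=[C:2]1C` are C1-C2 and C9-C6, and none has to be broken. The step drawn here, read from left to right, is a 1,3-dipolar cycloaddition of an azomethine ylide to an alkyne. In the ylide, `[CH2-:9]/[N+:7](C)=[CH:1]\CC`, the reacting atoms form a chain of C1, N7 and C9. N7 stands in the middle, carries a methyl group and a formal positive charge, and as drawn is double-bonded to C1 and single-bonded to C9. C1 bears one hydrogen and an ethyl group, while C9 is a methylene end with a formal negative charge. Across the C1-N7 double bond, the ethyl group is drawn on the same side as C9 and on the side opposite the methyl group on N7. The alkyne, `C[C:2]#[C:6]Br`, has its triple bond between C2 and C6; C2 bears a methyl group and C6 a bromine atom. The pairing of the ends is fixed by the labels. C1-C2 forms between the ethyl-bearing end of the ylide and the methyl-bearing carbon of the alkyne. C9-C6 forms between the methylene end and the bromine-bearing carbon. C1-N7 drops to a single bond, and C2-C6 drops to a double bond. New in the product, `CC[C@@H:1]1[C:2](C)=[C:6](Br)[CH2:9][N:7]1C`, is a ring of five atoms closed through N7, with the methyl and bromine substituents now on its double bond. C1 is now a stereocentre, drawn in one configuration, and the formal charges on N7 and C9 are gone. Counted from the complex of the two partners: electronic energies, gas phase, geometries from B3LYP-D3(BJ)/def2-SVP throughout. From the separated molecules this step's barrier at B3LYP-D3(BJ)/def2-SVP reads -0.9 kcal/mol: the minus sign means that the saddle point lies below them; they first bind to a complex 4.6 kcal/mol below them, and from that complex the barriers here are counted. The depth of the complex is no sharp number here: in a double-zeta basis close partners borrow each other's basis functions, and that lowers both the complex and the transition state by a few kcal/mol against the separated molecules. +1.1 kcal/mol: by so much this step's barrier moves from B3LYP-D3(BJ)/def2-SVP, 3.7 kcal/mol, to B3LYP-D3(BJ)/def2-TZVP, 4.8 kcal/mol. Of its class 137 steps are computed alike: for them that move has a median of +0.9 kcal/mol, and eight of ten lie between +0.2 kcal/mol and +1.4 kcal/mol: this step lies inside that span. For a next step of this class computed alike: add the class's median to the barrier at B3LYP-D3(BJ)/def2-SVP and allow for 0.7 kcal/mol: in eight of ten or more of these steps the sum lay that near the barrier at B3LYP-D3(BJ)/def2-TZVP. On this step itself 3.7 kcal/mol with the median added gives 4.6 kcal/mol, 0.2 kcal/mol from the 4.8 kcal/mol at B3LYP-D3(BJ)/def2-TZVP: within that allowance; taken as it is, the barrier at B3LYP-D3(BJ)/def2-SVP misses that at B3LYP-D3(BJ)/def2-TZVP by 1.1 kcal/mol; this step is one of the 137 steps counted.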